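`FC(F)(F)c1cc2c([n+]([O-])c([c:2]([NH:5][C:4](=[O:6])c3[o:3]ccc3)[n+]2[O-])C#N)cc1`, molecule A, opens at a nitrile attached to a pyrazine ring, and that ring is fused to a benzene ring bearing a trifluoromethyl group. Both nitrogens of the pyrazine ring carry an oxygen. The ring carbon beside the nitrile-bearing carbon is C2, and C2 holds N5, which carries H5 and joins C4. C4 carries O6 and a furan ring, attached through the furan carbon beside O3, and this places the ring oxygen O3 beside the axis C4-N5. The step, each time, is a turn about the carbon-nitrogen bond in an N-aryl amide. `[O:7]=[C:8]([NH:11][c:9]1ccc(cc1)S(=O)(N1CCCC[C@H]1C)=O)C(C)C`, molecule B, opens at a piperidine ring with a methyl group on the carbon beside its nitrogen. That nitrogen is bonded to a sulfonyl group, whose sulfur sits on a benzene ring opposite C9. C9 holds N11, which carries H11 and joins C8, and C8 carries O7 and an isopropyl group, with C8-N11 as the axis. The origin of both energies and geometries is the neural network potential OrbMol v2. `C1(O)CCC(=[O:13])C=1[C:15](=[O:14])[NH:16][c:12]1ccc(cc1)C(F)(F)F`, molecule C, opens at a trifluoromethyl group on a benzene ring, opposite C12. C12 holds N16, which carries H16 and joins C15, and C15 carries O14. On its other side C15 is attached to a cyclopentene ring, at a carbon flanked by a hydroxyl-bearing carbon and by the ketone carbon that holds O13. The axis here is C15-N16. The potential mimics ωB97M-V in def2-TZVPD. In all three structures, the oxygen on the axis carbon and the hydrogen on the axis nitrogen serve as reference points for following the motion. One way over the top was computed per molecule, and others may exist. How do the barriers rank? Numbers mean gas-phase electronic energy, counted from the starting minimum. The passage over the top requires a climb of 6.2 kcal/mol to the saddle point for molecule A. A single starting conformer stands behind each barrier. C2 and H5 of molecule A trade places: C2 is on the side of O6 at the start, H5 at the end. At the transition state C4-N5 of molecule A comes to 1.47 Å; it is 1.39 Å at the start and 1.41 Å at the end. The distance H5···O3 of molecule A goes from 2.3 Å at the start to 3.3 Å at the saddle and to 3.7 Å at the end. A turn about C2-N5 of molecule A comes with the motion. The end of molecule A lies 1.0 kcal/mol above the start. The second rotation demands a climb of 15.1 kcal/mol to the saddle point for molecule B. At the start C9 of molecule B stands on the side of O7, and at the end H11 does. C8-N11 of molecule B reads 1.45 Å in the transition structure, against 1.38 Å at the start and 1.38 Å at the end. The group joined through N11-C9 of molecule B turns as well. Counted from the start, the final form of molecule B is 3.4 kcal/mol higher. The third case takes a climb of 21.2 kcal/mol to the saddle point for molecule C. The side of O14 of molecule C is held by C12 at the start and by H16 at the end. C15-N16 of molecule C is 1.35 Å at the start, 1.43 Å at the saddle and 1.36 Å at the end. The contact H16···O13 of molecule C moves from 2.0 Å through 2.9 Å in the transition structure to 4.2 Å. N16-C12 of molecule C turns as well on the way. The molecules differ in more than the groups beside the axis. The second minimum of molecule C sits 10.5 kcal/mol above the first. From the lowest barrier to the highest the order is molecule A, molecule B, molecule C.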